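Which groups sit on the reacting atoms? The drawn reaction gives the answer: `CN(N)/N=[CH:6]/[OH:4]>>CN(N)N=[C:6]=[O:4].[H][H]`.

What changes in this step is this: a hydrogen-hydrogen bond forms, a carbon-hydrogen bond breaks, a hydrogen-oxygen bond breaks and a carbon-oxygen single bond becomes a double bond; the class of this step holds steps that start from one molecule, taken from two public data sets and computed anew, that share one pattern of such changes with it.

Membership goes by the changing bonds and by which of them share an atom, not by what else the molecule bears; the largest member has 9 non-hydrogen atoms.

What is the reactant? It is one neutral molecule built on a chain of three nitrogens. The middle nitrogen of the chain bears a methyl group. One end of the chain is an amino group, and the other end is a nitrogen joined by a double bond to C6.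

What sits at the reacting atoms? C6 bears three partners as drawn: that chain nitrogen, the hydrogen H6 and the oxygen O4. O4 is a hydroxyl oxygen, bonded to C6 and to its hydrogen H4. H6 and H4 stand on neighbouring atoms, with the C6-O4 bond between them.

Which bonds change? C6-H6 breaks and O4-H4 breaks. H4-H6 forms, and C6-O4 rises to a double bond. At the saddle point, C6, O4, H4 and H6 form a ring of four atoms.

What is new in the products? One product is molecular hydrogen, held by the new bond H4-H6. The other is an isocyanate: C6 now bears no hydrogen and has two double bonds, one to the chain nitrogen and one to O4, and O4 is a terminal oxygen with no hydrogen.

One level throughout, B3LYP-D3(BJ)/def2-SVP, geometries and harmonic frequencies included; 298.15 K, an ideal gas at 1 atm; in this class one molecule passes through the saddle point; each barrier is taken from the minimum at the reactant end of the path. Zero-point energy, thermal enthalpy and entropy all change on the way up; the first two changes, and minus the temperature times the third, make the electronic barrier a free energy of activation. This step's barrier is 78.2 kcal/mol in electronic energy and 71.5 kcal/mol in free energy: a correction of -6.7 kcal/mol. By itself the entropy term is -0.3 kcal/mol: on one molecule's way to the saddle point, translation and nearly all rotation stay as they were. Four in five of 102 counted steps of the class show a correction from -6.9 kcal/mol to -5.4 kcal/mol, median -5.9 kcal/mol; this step's correction lies inside that range. An estimate for a further step of the class: its electronic barrier with 5.9 kcal/mol taken off, give or take 1.0 kcal/mol; at least four counted steps in five bear that out. For this step the median correction gives 72.3 kcal/mol, the computed barrier 71.5 kcal/mol: a gap of 0.8 kcal/mol, inside the margin.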